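`O=c1o[cH:2][cH:1][cH:9][c:3]1Cl.CS[C:6]#[CH:4]>>CS[C:6]1=[CH:4][C@@H:2]2OC(=O)[C@@:3]1(Cl)[CH:9]=[CH:1]2`

`O=c1o[cH:2][cH:1][cH:9][c:3]1Cl.[CH:6]#[CH:4]>>O=C1O[C@@H:2]2[CH:1]=[CH:9][C@@:3]1(Cl)[CH:6]=[CH:4]2`

Each of the two reactions drawn here, read from left to right, is a Diels-Alder reaction of a 2-pyrone with an alkyne.

What stays the same in the methylthio member and the hydrogen member is the pyrone. It is a six-membered ring with one ring oxygen and a lactone carbonyl group. From the ring oxygen, the ring continues through C2, C1, C9 and C3 to the carbonyl carbon, and C3 carries a chlorine atom. The partner in each member is an alkyne, with C6 and C4 joined by the triple bond. In both members two new bonds form, C3-C6 and C2-C4, and no bond breaks. Within the pyrone, C1-C2 and C3-C9 drop to single bonds, and C9-C1 rises to a double bond. C6-C4 drops from a triple to a double bond. The one group that is changed stands on C6: the hydrogen member has a hydrogen atom there, the methylthio member a methylthio group bonded through sulfur. C6 is therefore itself an atom that gains a bond, whereas C4 carries hydrogen in both members. Each product is a bridged bicyclic lactone. Its bridgeheads, C2 and C3, are joined by the lactone bridge, by the C9-C1 double bond and by the C6-C4 double bond.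

One set of geometries, from the gas phase, serves both media; either member's barrier starts from the separated molecules; every barrier below is an electronic energy at B3LYP-D3(BJ)/def2-SVP; at 1.0 kcal/mol or less a gap counts as too close to call. In the gas phase the barrier is 13.3 kcal/mol for the methylthio member and 17.9 kcal/mol for the hydrogen member; the gap is 4.6 kcal/mol, and the lower barrier is the methylthio member's. In a conductor-like polarizable continuum model of toluene, the methylthio member has a barrier of 14.3 kcal/mol and the hydrogen member one of 18.6 kcal/mol: the two lie 4.3 kcal/mol apart, and the methylthio member has the lower barrier. With the change of medium the methylthio member's barrier moves by +1.0 kcal/mol and the hydrogen member's by +0.7 kcal/mol: the gap (the hydrogen member's barrier less the methylthio member's) goes from +4.6 kcal/mol to +4.3 kcal/mol and so moves by 0.3 kcal/mol. For the 533 pairs counted in this class, which 315 reactions make up, a gap moves by 0.2 kcal/mol in the median where a barrier moves by 0.7 kcal/mol (sizes alone), and by 0.5 kcal/mol or less in eight pairs of ten; of the 344 pairs whose gap is called in the gas phase, the order in the conductor-like model of toluene is the same in 320, the reverse in none and too close to call in 24; this pair is one of those counted. For a further pair of this class, what the gap is in the gas phase serves as the estimate in the conductor-like model of toluene, and eight of ten stay within 0.5 kcal/mol of that; a single barrier is another matter: its median move, 0.7 kcal/mol, is at least twice the gap's, 0.2 kcal/mol; how true the continuum model is lies outside these numbers. The gap of this pair moves by 0.3 kcal/mol, which lies within the 0.5 kcal/mol that covers eight cases of ten; the methylthio member has the lower barrier in the gas phase and in the conductor-like model of toluene alike: the order holds.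

How often such an estimate holds was counted on some computed cases of the class; for further cases it may hold less often.

Outside that comparison, on the same geometries, the more reliable ωB97M-V/def2-TZVP gives gas-phase barriers of 21.0 kcal/mol for the methylthio member and 21.9 kcal/mol for the hydrogen member. By those values the two barriers are too close to rank. In toluene, by the same solvent shifts as above, they become 22.0 kcal/mol for the methylthio member and 22.6 kcal/mol for the hydrogen member, so there the two barriers are too close to rank.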